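`[H]/N=[CH:9]\[CH3:3].C[C:5](C)=[CH2:2]`

What sits at the reacting atoms as drawn? In ethanimine, a methyl carbon, C3, stands next to C9, which bears the hydrogen H9 and a double bond to a nitrogen with a hydrogen of its own. In isobutene, C5 bears two methyl groups and a double bond to the methylene end C2. The reaction as drawn is `[H]/N=[CH:9]\[CH3:3].C[C:5](C)=[CH2:2]>>N=[C:9]=[CH2:3].C[CH:5](C)[CH3:2]`. The bonds that change in this step: two carbon-hydrogen bonds form, two carbon-hydrogen bonds break, a carbon-carbon single bond becomes a double bond and a carbon-carbon double bond becomes a single bond; the members of its class, steps that start from two molecules, drawn from a public data set and recomputed here, share this pattern. In the steps of one class the same bonds change and the same ones share an atom; the members have at most 10 non-hydrogen atoms.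

Which bonds to hydrogen change? C9-H9 breaks and C5-H9 forms: H9 is taken from C9 by C5. C3-H3 breaks and C2-H3 forms: H3 is taken from C3 by C2. Each of the two hydrogens changes molecule, and both of them start on ethanimine.

What happens between the carbons? C3-C9 rises to a double bond and C5-C2 drops to a single bond.

What does the saddle point hold? There the reacting atoms form a ring of six atoms: H9 bridges C9 and C5, H3 bridges C3 and C2, and C3-C9 and C5-C2 are the two remaining sides.

What is new in the products? In the ketenimine, C9 bears two double bonds, one to C3 and one to its nitrogen, and C3 is a methylene end with two hydrogens. In isobutane, C5 now bears the former H9, and C2 is a methyl carbon bearing the former H3.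

In this class two molecules meet at the saddle point; level, geometries and harmonic frequencies: B3LYP-D3(BJ)/def2-SVP; ideal gases, 298.15 K, 1 atm each; barriers count from the separated molecules. A Gibbs free energy of activation adds to the electronic barrier the changes in zero-point energy, thermal enthalpy and, times minus the temperature, entropy. For this step the calculation gives 54.4 kcal/mol in electronic energy and 62.1 kcal/mol in free energy: its correction is +7.7 kcal/mol. Taken alone the entropy term amounts to +12.1 kcal/mol; joining two freely moving molecules into one unit at the saddle point trades translation and rotation for vibration.

In the 74 steps counted for this class the median correction is +8.1 kcal/mol, four in five from +7.2 kcal/mol to +9.0 kcal/mol; this step's correction lies inside that range. With 8.1 kcal/mol added, the electronic barrier met the barrier in free energy within 0.9 kcal/mol in at least four of five counted steps; the same serves for a further step of the class. Tried on this step: 54.4 kcal/mol and 8.1 kcal/mol add up to 62.5 kcal/mol; the calculation gives 62.1 kcal/mol: 0.4 kcal/mol off, inside the margin.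

How often such an estimate holds was counted on some computed cases of the class; for further cases it may hold less often.

On the same geometries the more reliable ωB97M-V/def2-TZVP gives this step an electronic barrier of 63.8 kcal/mol.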